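`c1cc([C:4]#[N+:5][N-:3][CH:7]=[CH2:8])co1`

One bond has to be made here and none has to be broken outright: C4-C8 forms in `c1cc([C:4]#[N+:5][N-:3][CH:7]=[CH2:8])co1>>c1cc([C:4]2=[N:5][N:3]=[CH:7][CH2:8]2)co1`. C4 carries the furan ring and is drawn triple-bonded to N5, while C8 is the methylene end of the vinyl group on N3. As drawn, from left to right, this step is a 1,5-electrocyclisation of an N-vinyl nitrile imine. The chain from C4 through N5, N3 and C7 to C8 closes on itself. The product carries a five-membered ring next to the furan ring.

The new bond is one part of the job, and the drawing asks for changes along the chain as well. C7-C8 drops to a single bond. N3-C7 rises to a double bond. C4-N5 is drawn triple in the reactant and double in the product. N3-N5 is drawn single in both structures. In the reactant N5 carries the plus charge and N3 the minus charge, and the product has no formal charges. C7 keeps its hydrogen, and C8 has two hydrogens on both sides. The furan ring is drawn the same in both structures.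

A chemist planning this ring wants two numbers from the calculation: the height of the climb and the energy of the step as a whole. The level is B3LYP-D3(BJ)/def2-SVP in the gas phase and the energies are given in electronic energy, unless something else is named; a barrier is counted from the minimum at the reactant end of the path. The bond orders are of Wiberg's kind, in the IAO basis.

Take C4-C8 as the bond to watch. 2% into the stretch of the path in which the bonds change, the electronic energy at B3LYP-D3(BJ)/def2-SVP in the gas phase stands at 12.4 kcal/mol above the minimum at the reactant end of the path; C4-C8 is 2.68 Å long (bond order 0.14).

Where on that stretch does the transition state lie? The transition state lies at 31% of the stretch of the path in which the bonds change. How high is the climb to it? The calculation gives a 16.6 kcal/mol barrier in electronic energy above the minimum at the reactant end of the path at B3LYP-D3(BJ)/def2-SVP in the gas phase. Beside it stands a 12.6 kcal/mol barrier in electronic energy above the minimum at the reactant end of the path at ωB97M-V/def2-TZVP//B3LYP-D3(BJ)/def2-SVP in the gas phase.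

How far has the bond change come at the transition state? Judged by how far the bond change has come at the transition state, 26% (under 40% early, over 60% late), the transition state is early; the per cent of the stretch says where it lies on the way, which is another measure. Along the path the bonds change in one stage. At what point of the stretch is C4-C8 half changed? C4-C8 is half changed at 49% of the stretch of the path in which the bonds change.

Look again at C4-C8. 96% into the stretch of the path in which the bonds change, the electronic energy at B3LYP-D3(BJ)/def2-SVP in the gas phase stands at 21.5 kcal/mol below the minimum at the reactant end of the path; C4-C8 is 1.67 Å long (bond order 0.94).

At 96% of that stretch the path is not yet at its end: the energy there lies 16.9 kcal/mol above the minimum at the product end of the path. The step as drawn has a reaction energy of -38.4 kcal/mol in electronic energy between the minima at the two ends of the path at B3LYP-D3(BJ)/def2-SVP in the gas phase. With the geometries unchanged, a better level, ωB97M-V/def2-TZVP, gives this step a reaction energy of -50.0 kcal/mol.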